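Which bonds change in this step, and how high is its barrier?

Start with the groups on and next to the reacting atoms, in the reaction as drawn: `CS[C:2](=[S:4])[O:3][CH2:6][C@H:9](C)C(C)=O>>CS[C:2]([SH:4])=[O:3].CC(=O)[C:9](C)=[CH2:6]`. The step drawn here, read from left to right, is a Chugaev elimination.

The reactant `CS[C:2](=[S:4])[O:3][CH2:6][C@H:9](C)C(C)=O` is one open chain. At one end, C2 carries a methylthio group, a double bond to the sulfur S4 and a single bond to the oxygen O3. O3 links C2 to the methylene carbon C6. C6 is bonded to C9, a stereocentre with four different groups on it: the hydrogen H9, a methyl group, an acetyl group and C6 itself. None of the bonds that attach the acetyl group, the methyl group or the methylthio group changes.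

The hydrogen H9 passes from carbon to sulfur: H9-C9 breaks and H9-S4 forms. C6-O3 breaks as well, and this cut divides the chain into two molecules. At the saddle point the reacting atoms S4, C2, O3, C6, C9 and H9 form a ring of six atoms.

In `[CH2:6]=[C:9](C)C(C)=O`, C9-C6 rises to a double bond: C9 still bears its methyl and acetyl groups, and C6 is now a methylene end. In `CS[C:2](=[O:3])[SH:4]`, O3-C2 rises to a double bond and C2-S4 drops to a single bond: C2 still bears the methylthio group, and S4 now bears the former H9.

Geometries from B3LYP-D3(BJ)/def2-SVP; on them electronic energies in the gas phase, barriers from the reactant at its lowest located minimum. From M06-2X/def2-TZVP to ωB97M-V/def2-TZVP this step's barrier goes from 42.5 kcal/mol to 41.1 kcal/mol: by -1.4 kcal/mol. Eight of ten of the 73 steps of its class computed alike show a move between -2.0 kcal/mol and -1.1 kcal/mol, with a median of -1.6 kcal/mol: this step lies inside that span. The barrier at M06-2X/def2-TZVP with the class's median added came within 0.5 kcal/mol of the barrier at ωB97M-V/def2-TZVP in eight of ten or more of these steps: allow for as much on a next step of the class. On this step itself 42.5 kcal/mol with the median added gives 40.9 kcal/mol, 0.2 kcal/mol from the 41.1 kcal/mol at ωB97M-V/def2-TZVP: within that allowance; without the median added the miss is 1.4 kcal/mol; this step is itself among the 73 steps counted.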